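Which bonds have to be made and broken in `[CH:5]#[N+:2][CH2-:6].CC(C)(C)C(=O)[CH:9]=[CH2:7]>>CC(C)(C)C(=O)[C@H:9]1[CH:5]=[N:2][CH2:6][CH2:7]1`, and what does its barrier come to in two kinds of calculation?

As drawn, from left to right, this step is a 1,3-dipolar cycloaddition of a nitrile ylide to an alkene.

Two bonds have to be made: C5-C9 and C6-C7. No bond breaks as drawn. C9-C7 drops to a single bond.

Take the two molecules in turn. The nitrile ylide `[CH:5]#[N+:2][CH2-:6]` is a chain of three heavy atoms, with N2 in the middle. C5 stands at one end: it bears one hydrogen and is joined to N2 by a triple bond. C6 stands at the other end: it bears two hydrogens, is joined to N2 by a single bond and carries the formal negative charge, while N2 carries the formal positive charge.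

The alkene `CC(C)(C)C(=O)[CH:9]=[CH2:7]` is a ketone. Its double bond lies between C9 and C7. C7 is the terminal carbon and bears two hydrogens. C9 bears one hydrogen and the carbonyl carbon, and that carbonyl carbon bears a tert-butyl group on its other side. The carbonyl group and the tert-butyl group take no part in the bond changes as drawn. So C5 of the ylide meets C9, the carbon that bears the carbonyl group, and C6 meets the terminal C7.

The product `CC(C)(C)C(=O)[C@H:9]1[CH:5]=[N:2][CH2:6][CH2:7]1` has a new five-membered ring of C9, C5, N2, C6 and C7, and it carries no formal charges. In that ring C5 and N2 are joined by a double bond, and C5 keeps its one hydrogen. C9 is now a stereocentre that bears the carbonyl group outside the ring, and C6 and C7 are neighbouring methylene carbons.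

On geometries from B3LYP-D3(BJ)/def2-SVP throughout: electronic energies in the gas phase, with barriers from the complex of the two partners. From the separated molecules this step's barrier at M06-2X/def2-TZVP reads 0.8 kcal/mol; they first bind to a complex 5.7 kcal/mol below them, and from that complex the barriers here are counted. At M06-2X/def2-TZVP this step's barrier is 6.5 kcal/mol, at ωB97M-V/def2-TZVP 6.2 kcal/mol: a move by -0.3 kcal/mol. Eight of ten of the 193 steps of its class computed alike show a move between -0.3 kcal/mol and +0.5 kcal/mol, with a median of 0.0 kcal/mol: this step lies at the lower edge of that span. Between M06-2X/def2-TZVP and ωB97M-V/def2-TZVP the class's median move is small, 0.0 kcal/mol: on a next step of this class computed alike it is the allowance that counts: 0.5 kcal/mol around the barrier at M06-2X/def2-TZVP with the median added, as in eight of ten or more of these steps. For this step the sum is 6.5 kcal/mol and the barrier at ωB97M-V/def2-TZVP 6.2 kcal/mol: 0.3 kcal/mol apart, within the allowance; without the median added the miss is 0.3 kcal/mol; this step is one of the 193 steps counted.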